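`C[c:3]1[n:7][n:4][n:9](-c2ccoc2)[n:5]1`

Take the ring and ask what sits on it. A methyl group stands on C3, and a furan ring stands on N9, joined through one of its carbons; that carbon is one atom removed from the furan oxygen. Here is the reaction as drawn: `C[c:3]1[n:7][n:4][n:9](-c2ccoc2)[n:5]1>>C[C:3]#[N+:5][N-:9]c1ccoc1.[N:7]#[N:4]`.

What is the ring made of? It has five members, one carbon and four nitrogens: you are looking at a tetrazole. Now walk round it from the carbon: C3, N7, N4, N9, N5, and back to C3. So N9, the atom with the furan ring, has N4 and N5 as neighbours, and C3, the atom with the methyl group, has N7 and N5 as neighbours. N5 is the one ring nitrogen bonded to both substituted atoms.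

Which atoms leave? On the right of the arrow you find `[N:7]#[N:4]`, dinitrogen, and it is made of N7 and N4, the adjacent pair between C3 and N9. For that pair to go, two bonds must break: C3-N7 and N9-N4. What stays behind? An open chain runs from the methyl group through C3 and N5 to N9 and the furan ring: `C[C:3]#[N+:5][N-:9]c1ccoc1`. Look at how that chain is drawn. C3-N5 stands as a triple bond, N5 bears a formal plus charge and N9 bears a formal minus charge, while the reactant is drawn with no formal charges at all. N4-N7 stands as a triple bond in the dinitrogen. All four bonds that change lie in the tetrazole, and the furan ring appears on neither list of changes.

How high is the saddle point between these structures?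

Each number in a solvent rests on single points at the gas-phase geometries, in electronic energy at B3LYP-D3(BJ)/def2-SVP, and is set against the gas phase; the barrier is counted from the minimum at the reactant end of the path; up to 0.5 kcal/mol counts as about the same.

For the loss of dinitrogen from this ring, the calculation finds a barrier of 39.6 kcal/mol in the gas phase.

In the conductor-like model acetonitrile raises the barrier by 1.0 kcal/mol and toluene raises it by 0.7 kcal/mol.

In SMD acetonitrile raises the barrier by 1.8 kcal/mol and toluene raises it by 1.4 kcal/mol.

Between the conductor-like model and SMD the barrier differs most for acetonitrile: by 0.8 kcal/mol, SMD's being the higher.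

The charges are IAO charges.

The labelled atoms are C3, N4, N5, N7 and N9, the ring atoms of the tetrazole as drawn; C3-N7 and N9-N4 break, and C3-N5 and N4-N7 are the bonds drawn as triple bonds in the products.

The labelled atoms bear 0.51 e less charge, whatever its sign, at the transition state than at the reactant end of the path. In every 100 steps computed alike whose labelled atoms bear over 0.10 e less charge, signs aside, at the transition state, acetonitrile in the conductor-like model lowers the barrier in 31, raises it in 33 and leaves it about the same in 36: this step belongs to the 33 with the higher barrier; in SMD acetonitrile raises this step's barrier.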